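`Clc1ccc([C:2]#[N+:5][S-:8])cc1.c1coc([C:4]#[CH:6])n1>>Clc1ccc(-[c:2]2[n:5][s:8][c:4](-c3ncco3)[cH:6]2)cc1`

`COC(=O)C[C:2]#[N+:5][S-:8].c1coc([C:4]#[CH:6])n1>>COC(=O)C[c:2]1[n:5][s:8][c:4](-c2ncco2)[cH:6]1`

As drawn, from left to right, either reaction is a 1,3-dipolar cycloaddition of a nitrile sulfide to an alkyne.

Both reactions use the same alkyne, an oxazole ring with an ethynyl group on the carbon between its ring oxygen and ring nitrogen. C4 is the alkyne carbon joined to that ring, and C6 is the end carbon, which carries a hydrogen. Both also use the same reactive chain in the other molecule, a nitrile sulfide: C2 is triple-bonded to N5, N5 carries a formal plus charge, and S8, bonded to N5, carries a formal minus charge. The bond changes are the same for the 4-chlorophenyl member and the (methoxycarbonyl)methyl member. C2-C6 forms and S8-C4 forms, and no bond breaks as drawn. C2-N5 and C6-C4, triple bonds in the starting molecules, end up as ring bonds of the product. Going round, the new ring runs C2, N5, S8, C4, C6. The one group that is changed sits directly on C2, an atom that takes up a new bond. In the 4-chlorophenyl member it is a benzene ring with a chlorine para to the link to C2. In the (methoxycarbonyl)methyl member it is a methylene carbon bonded to C2 and to the carbonyl carbon of a methyl ester. The product of each is an isothiazole, a five-membered ring with sulfur and nitrogen bonded to each other. It carries the oxazole ring on C4, a hydrogen on C6 and the changed group on C2.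

One set of geometries, from the gas phase, serves both media; the two barriers have the same kind of zero: the separated molecules; the barriers are given in electronic energy, all of them at B3LYP-D3(BJ)/def2-SVP; a gap is called only where it is larger than 1.0 kcal/mol.

In the gas phase the barrier is 5.0 kcal/mol for the 4-chlorophenyl member and 2.9 kcal/mol for the (methoxycarbonyl)methyl member: the two lie 2.1 kcal/mol apart, and the (methoxycarbonyl)methyl member has the lower barrier.

The 4-chlorophenyl member comes to a barrier of 7.5 kcal/mol in a conductor-like polarizable continuum model of acetonitrile, the (methoxycarbonyl)methyl member to one of 6.9 kcal/mol; the gap, 0.6 kcal/mol, is too close to call.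

With the change of medium the 4-chlorophenyl member's barrier moves by +2.5 kcal/mol and the (methoxycarbonyl)methyl member's by +4.0 kcal/mol; with its sign, as the (methoxycarbonyl)methyl member's barrier less the 4-chlorophenyl member's, the gap reads -2.1 kcal/mol and then -0.6 kcal/mol: a move of 1.5 kcal/mol.

Taking the counted pairs of the class together, 312 pairs of 247 reactions, barriers move by 2.4 kcal/mol in the median, gaps by 0.2 kcal/mol, each taken without its sign; in eight of ten pairs the gap moves by 0.6 kcal/mol at most; of the 99 pairs whose gap is called in the gas phase, the order in the conductor-like model of acetonitrile is the same in 75, the reverse in none and too close to call in 24; this pair is one of those counted.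

Where a further pair of the class comes in, carry the gap over from the gas phase to the conductor-like model of acetonitrile unchanged and allow 0.6 kcal/mol, which covers eight cases of ten; a barrier by itself moves by 2.4 kcal/mol in the median, at least twice as far as a gap (0.2 kcal/mol); these numbers are on the change of medium alone, not on how true the continuum model is.

This pair's own move of the gap, 1.5 kcal/mol, lies beyond the 0.6 kcal/mol that covers eight cases of ten; the (methoxycarbonyl)methyl member has the lower barrier in the gas phase; in the conductor-like model of acetonitrile the two are too close to call.

How often such an estimate holds was counted on some computed cases of the class; for further cases it may hold less often.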